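`C=C(O)[NH:8][CH:1]=[C:9]=N`

Four atoms make up the ring at the saddle point of this step: N8, C1, C9 and the hydrogen H8 that travels between the two ends. The starting material is `C=C(O)NC=C=N`, or with labels `C=C(O)[NH:8][CH:1]=[C:9]=N`. H8 sits on N8. N8 is joined to C1, and C1 is doubly bonded to C9, which in turn carries a terminal nitrogen through a further double bond. The other arm of N8 is a carbon that bears a hydroxyl group and a methylene end; as drawn, that arm is the same on both sides of the arrow.

The product is `[H]/N=[CH:9]/[CH:1]=[N:8]/C(=C)O`. Reading from one drawing to the other, N8-H8 breaks and C9-H8 forms. C1-N8 rises to a double bond, and C1-C9 drops to a single bond. The hydrogen has to cross from N8 to C9 over C1, and these are the four atoms of the ring named above.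

For someone planning chemistry around this compound, two questions stay open. How high is the barrier for this hydrogen shift? And how does that number differ when the same structures are evaluated at other levels of theory?

A word on bookkeeping comes before any energy: barriers are counted from the minimum at the reactant end of the path; unless something else is named they are given in electronic energy, in the gas phase, at B3LYP-D3(BJ)/def2-SVP. The saddle point and the minima on both sides of it were optimised at that level, and every other level is a single point on those structures.

For the hydrogen shift the geometry's own level gives a 53.5 kcal/mol barrier in electronic energy above the minimum at the reactant end of the path at B3LYP-D3(BJ)/def2-SVP in the gas phase. The next level in the series yields a 53.6 kcal/mol barrier in electronic energy above the minimum at the reactant end of the path at B3LYP/def2-SVP//B3LYP-D3(BJ)/def2-SVP in the gas phase. The third level returns a 55.8 kcal/mol barrier in electronic energy above the minimum at the reactant end of the path at M06-2X/def2-TZVP//B3LYP-D3(BJ)/def2-SVP in the gas phase.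

Now the energy of the step from end to end. The computed value at the geometry's own level is a reaction energy of -15.4 kcal/mol in electronic energy between the minima at the two ends of the path at B3LYP-D3(BJ)/def2-SVP in the gas phase. The second level has a reaction energy of -15.3 kcal/mol in electronic energy between the minima at the two ends of the path at B3LYP/def2-SVP//B3LYP-D3(BJ)/def2-SVP in the gas phase. From the third level comes a reaction energy of -14.6 kcal/mol in electronic energy between the minima at the two ends of the path at M06-2X/def2-TZVP//B3LYP-D3(BJ)/def2-SVP in the gas phase.

What remains is the shift of the barrier against the geometry's own level, taken in the same order. Going from B3LYP-D3(BJ)/def2-SVP to B3LYP/def2-SVP//B3LYP-D3(BJ)/def2-SVP, in electronic energy in the gas phase, moves the barrier, counted from the minimum at the reactant end of the path, by 0.1 kcal/mol, which counts as about the same. Going from B3LYP-D3(BJ)/def2-SVP to M06-2X/def2-TZVP//B3LYP-D3(BJ)/def2-SVP, in electronic energy in the gas phase, raises the barrier, counted from the minimum at the reactant end of the path, by 2.3 kcal/mol.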